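On seeing `Fc1ccccc1-c1ccccc1[C:10]1=[CH:9][C:6](=[O:3])[C:7](=[O:1])[O:8]1>>Fc1ccccc1-c1ccccc1[C:10]([CH:9]=[C:6]=[O:3])=[O:8].[C-:7]#[O+:1]`, the forecaster thought at once of C7 leaving the ring with its oxygen O1. The step drawn here, read from left to right, is a loss of carbon monoxide from a furan-2,3-dione to an alpha-oxoketene.

A chemist can read a good deal off the drawing before any calculation. The five-membered ring holds O8, C10, C9, C6 and C7. C7 carries O1 as a carbonyl and is joined to the ring oxygen O8 and to C6, and C6 carries O3 as the second carbonyl. The biaryl group stands on C10, with the fluorine on the outer ring of that group. O8-C7 and C7-C6 break, so C7 and O1 depart as carbon monoxide. C7-O1 rises to a triple bond, O8-C10 rises to a double bond, C9-C10 drops to a single bond, and C6-C9 rises to a double bond, which gives the ketene.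

The forecaster reasoned that opening the dione ring would cost little delocalisation. It thought the ketene product and the very stable carbon monoxide would pay back much of the cost of breaking two ring bonds. The forecaster inferred its figure for the barrier from those two thoughts. The forecaster argued that O8-C7 was the weaker and more polar bond, so it expected that bond to stretch beyond C7-C6 at the transition state. The forecaster judged both bonds to be substantially broken and the new pi systems to be still unfinished, so it expected a central transition state.

Now to the calculation, and to the plain practical question: how high is the climb? Barriers are counted from the reactant at its lowest located minimum; unless something else is named they are given in electronic energy with zero-point energy, in the gas phase, at ωB97M-V/def2-TZVP//B3LYP-D3(BJ)/def2-SVP. On the geometries optimised at B3LYP-D3(BJ)/def2-SVP, the saddle point's and those of the minima on both sides, the barrier in electronic energy with zero-point energy above the reactant at its lowest located minimum in the gas phase comes to 26.0 kcal/mol at B3LYP-D3(BJ)/def2-SVP, 27.5 kcal/mol at ωB97X-D/6-311+G(d,p), 31.1 kcal/mol at ωB97X-D/def2-SVP, 27.9 kcal/mol at ωB97X-D/def2-TZVP and 25.5 kcal/mol at ωB97M-V/def2-TZVP. The blind forecast of 34.0 kcal/mol for the barrier in electronic energy with zero-point energy above the reactant at its lowest located minimum at ωB97M-V/def2-TZVP//B3LYP-D3(BJ)/def2-SVP in the gas phase lies 8.5 kcal/mol over the calculated value.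

The two ends of the step also have their own gap, and for that the calculation has a reaction energy of 10.9 kcal/mol in electronic energy with zero-point energy between the separate, relaxed molecules of the two sides at ωB97M-V/def2-TZVP//B3LYP-D3(BJ)/def2-SVP in the gas phase.

What does the saddle point look like in the structure itself? It has a single imaginary frequency of 273i cm-1, and the path runs in one stage. The path takes the carbon-oxygen bond from O8-C7 at 1.39 Å at the reactant end of the path to O8-C7 at 2.06 Å at the transition state. The forecast of 2.05 Å for O8-C7 is 0.01 Å shorter than the calculated value and counts as a hit. The carbon-carbon bond on the other side of C7 runs from C7-C6 at 1.56 Å at the reactant end of the path to C7-C6 at 2.08 Å at the transition state. The forecast of 1.85 Å for C7-C6 is 0.23 Å shorter than the calculated value. In the motion across the saddle point, of the stretching of the two breaking bonds in the imaginary mode, C7-C6 makes up 64%.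

Charges are IAO charges and bond orders are Wiberg bond orders in the IAO basis, at B3LYP-D3(BJ)/def2-SVP. How far along are the two breaking bonds? The optimised saddle point shows a bond order of 0.26 for O8-C7 at the transition state and a bond order of 0.36 for C7-C6. Three of the bonds that stay in the fragment show a bond order of 1.56 for O8-C10, a bond order of 1.44 for C6-C9 and a bond order of 1.20 for C9-C10. O8-C7 stands at 75% of its change in bond order, and C7-C6 stands at 59% of its change in bond order. On average the two breaking bonds stand at 67% of their change in bond order. The blind forecast that the transition state would be central does not hold: the transition state is late.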